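`N#CC[N:2]=[N+:5]=[N-:4].C[C:8](C=O)=[CH2:7]`

Two new bonds have to be made here: N2-C8 forms and N4-C7 forms. In the same step N2-N5 drops to a single bond and C8-C7 drops to a single bond. Every atom of both molecules ends up in the product, and no by-product is drawn. The whole change reads `N#CC[N:2]=[N+:5]=[N-:4].C[C:8](C=O)=[CH2:7]>>C[C@:8]1(C=O)[N:2](CC#N)[N:5]=[N:4][CH2:7]1`.

The first partner is azidoacetonitrile, `N#CC[N:2]=[N+:5]=[N-:4]`, a small organic azide. Its three nitrogens stand in a chain, N2, N5 and N4. N5 in the middle carries the formal positive charge and N4 at the end carries the formal negative charge. N2 bears the cyanomethyl group, a methylene joined to a cyano group. That cyano group stands one carbon away from N2, and its triple bond is drawn unchanged on both sides of the reaction.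

The second partner is methacrolein, `C[C:8](C=O)=[CH2:7]`. Its alkene has two different ends. C7 is a methylene end with two hydrogens. C8 has no hydrogen and carries a methyl group and a formyl group. The formyl carbon is bonded directly to C8, and its carbon-oxygen double bond is drawn unchanged in the product.

The product is `C[C@:8]1(C=O)[N:2](CC#N)[N:5]=[N:4][CH2:7]1`, a triazoline: a five-membered ring of three nitrogens and two carbons. Going round the ring, the atoms are C8, N2, N5, N4 and C7, and then C8 again. N5 and N4 are joined by a double bond in the drawing. The cyanomethyl group stays on N2, now a ring nitrogen with three single bonds. The methyl and formyl groups stay on C8, now a ring carbon drawn as a stereocentre, with four different neighbours: the methyl group, the formyl group, N2 and C7. C7 is the ring methylene and still has its two hydrogens. The nitrogen with the cyanomethyl group and the carbon with the methyl and formyl groups are neighbours in the ring.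

For this reaction's class there is a card, counted over 47 reactions that we computed ourselves; as drawn, each is a 1,3-dipolar cycloaddition of an azide to an alkene, and each has a path that joins its two ends; all of them are computed here along the path that bonds the substituted carbon of the alkene to the substituted nitrogen of the azide, and pair an azide with a 1,1-disubstituted alkene. Energies are electronic energies at ωB97M-V/def2-TZVP//B3LYP-D3(BJ)/def2-SVP in the gas phase; a barrier counts from the separated molecules. The card's median barrier is 18.1 kcal/mol, and eight of ten of its barriers lie between 16.1 kcal/mol and 21.1 kcal/mol. The card's test on itself: each member is left out in turn and given the median of the others; the mean absolute error is 2.1 kcal/mol, and 57% of the estimates lie within two kcal/mol. Made without this reaction, the estimate is 18.3 kcal/mol. The calculation gives a barrier of 17.1 kcal/mol. That lies inside the span of the card's middle eight tenths. The estimate missed by 1.2 kcal/mol, too high; that is smaller than the card's mean error of 2.1 kcal/mol. At the saddle point, N2-C8 measures 2.15 Å to 2.27 Å in eight of ten of the card's reactions, 2.20 Å by the card's estimate and 2.21 Å in the calculation; N4-C7 measures 1.99 Å to 2.12 Å in eight of ten of the card's reactions, 2.06 Å by the card's estimate and 2.04 Å in the calculation. As judged by how far its bonds have changed, the saddle point is early.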